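How much does the barrier for this hydrogen shift depend on the level of theory you pick?

Let us start with the drawing, before any energy comes into it. The step is `[H]/N=[CH:1]/[N:8]=[C:9](N)N>>N=[C:1]=[N:8][CH:9](N)N`. On the left, C1 carries H1 and, through a double bond, an outer nitrogen with one hydrogen of its own; the remaining neighbour of C1 is N8. N8 is joined by a double bond to C9, and C9 carries two amino groups and no hydrogen. On the right, C1 stands between two double bonds, one to that outer nitrogen and one to N8, and carries no hydrogen. C9 now holds the former H1 beside its two amino groups. So H1 has to pass from C1 to C9: C9-H1 forms, C1-H1 breaks, C1-N8 rises to a double bond and C9-N8 drops to a single bond. At the saddle point the reacting atoms form a ring of four atoms.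

The saddle point and the minima on both sides were optimised at B3LYP-D3(BJ)/def2-SVP, and each other level is a single point on those structures. Two questions are open. How high is the barrier at each level? And by how much, and in which direction, does each of the others stand apart from the level of the optimisation?

Here is the convention for what comes next: energies are given in electronic energy at B3LYP-D3(BJ)/def2-SVP in the gas phase, unless something else is named, and a barrier is counted from the minimum at the reactant end of the path. Moving H1 from C1 to C9 costs a 67.1 kcal/mol barrier in electronic energy above the minimum at the reactant end of the path at B3LYP-D3(BJ)/def2-SVP in the gas phase. The first single point gives a 67.7 kcal/mol barrier in electronic energy above the minimum at the reactant end of the path at B3LYP/def2-SVP//B3LYP-D3(BJ)/def2-SVP in the gas phase. The next one comes to a 69.9 kcal/mol barrier in electronic energy above the minimum at the reactant end of the path at M06-2X/def2-TZVP//B3LYP-D3(BJ)/def2-SVP in the gas phase. The third of them stands at a 69.2 kcal/mol barrier in electronic energy above the minimum at the reactant end of the path at ωB97M-V/def2-TZVP//B3LYP-D3(BJ)/def2-SVP in the gas phase.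

Now look at the two ends of the path, `[H]/N=C/N=C(N)N` and `N=C=NC(N)N`. Between them the calculation finds a 14.6 kcal/mol reaction energy in electronic energy between the minima at the two ends of the path at B3LYP-D3(BJ)/def2-SVP in the gas phase. The first single point has a 14.3 kcal/mol reaction energy in electronic energy between the minima at the two ends of the path at B3LYP/def2-SVP//B3LYP-D3(BJ)/def2-SVP in the gas phase. The next one has a 12.1 kcal/mol reaction energy in electronic energy between the minima at the two ends of the path at M06-2X/def2-TZVP//B3LYP-D3(BJ)/def2-SVP in the gas phase. The third has a 13.1 kcal/mol reaction energy in electronic energy between the minima at the two ends of the path at ωB97M-V/def2-TZVP//B3LYP-D3(BJ)/def2-SVP in the gas phase.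

That leaves your question itself, which we take barrier by barrier, in the same order of levels. To begin with, set against B3LYP-D3(BJ)/def2-SVP, B3LYP/def2-SVP//B3LYP-D3(BJ)/def2-SVP moves the barrier, counted from the minimum at the reactant end of the path, by 0.5 kcal/mol, which counts as about the same, both in electronic energy in the gas phase. Next, set against B3LYP-D3(BJ)/def2-SVP, M06-2X/def2-TZVP//B3LYP-D3(BJ)/def2-SVP raises the barrier, counted from the minimum at the reactant end of the path, by 2.8 kcal/mol, both in electronic energy in the gas phase. Finally, set against B3LYP-D3(BJ)/def2-SVP, ωB97M-V/def2-TZVP//B3LYP-D3(BJ)/def2-SVP raises the barrier, counted from the minimum at the reactant end of the path, by 2.0 kcal/mol, both in electronic energy in the gas phase.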